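`CC/[N:7]=[C:5](\C)[CH-:4][N+:3]#[C:8]C(OC)OC`

Question: which of the bonds C8-N7, C8-N3, C5-N7 and C4-C5 have to be made or broken in `CC/[N:7]=[C:5](\C)[CH-:4][N+:3]#[C:8]C(OC)OC>>CC[n:7]1[c:5](C)[cH:4][n:3][c:8]1C(OC)OC`, and what correction does the barrier of this step carry?

As drawn, from left to right, this step is a ring closure of a C-imidoyl nitrile ylide to an imidazole.

C8-N7 is the one bond to be made, and no bond has to be broken outright. The reactant is an open chain. The ethyl group sits on N7, and N7 is double-bonded to C5. C5 carries a methyl group and is singly bonded to C4, which bears one hydrogen and the formal negative charge. C4 is joined to N3, which bears the formal positive charge and is triple-bonded to C8. C8 carries the dimethoxymethyl group. In the step, C5-N7 drops to a single bond, C4-C5 rises to a double bond, and C8-N3 goes from a triple bond to a double bond, taking the product in a Kekulé drawing. The new bond C8-N7 closes a five-membered ring of N7, C5, C4, N3 and C8, and the formal charges are gone. N7 now has three single bonds, to C8, C5 and the ethyl group; C8 is bonded to N7, to the dimethoxymethyl group and, by its double bond, to N3.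

Both barriers start from the reactant at its lowest located minimum; B3LYP-D3(BJ)/def2-SVP is the level of geometries, harmonic frequencies and energies alike; the gas is ideal, 1 atm, 298.15 K; in this class one molecule passes through the saddle point. A free energy of activation holds more than the electronic barrier: the changes in zero-point energy and thermal enthalpy, and the entropy change times minus the temperature. This step's barrier is 2.7 kcal/mol in electronic energy and 3.5 kcal/mol in free energy: a correction of +0.8 kcal/mol. By itself the entropy term is +1.4 kcal/mol: on one molecule's way to the saddle point, translation and nearly all rotation stay as they were. 77 steps counted for the class: a median correction of +0.6 kcal/mol, four in five between +0.1 kcal/mol and +1.2 kcal/mol; this step's correction lies inside that range. The class's lesson for a further step: electronic barrier plus 0.6 kcal/mol for the barrier in free energy; a margin of 0.6 kcal/mol covered at least four in five counted steps. This step's own sum, 3.3 kcal/mol, misses the computed 3.5 kcal/mol by 0.2 kcal/mol: inside the margin.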